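In this case the forecaster could see the structures of the reactants and products and the bonds that change, and it could see no computed energy, length or bond order. The reaction in question is `CC(C)Cn1c(=O)c(C(C)C)[c:6]([O-:8])c2cc(C(C)C)ccc21.C=C[CH2:2][Br:5]>>C=C[CH2:2][O:8][c:6]1c(C(C)C)c(=O)n(CC(C)C)c2ccc(C(C)C)cc21.[Br-:5]`. What happens here is a substitution of halide by an aryloxide.

In the drawing, O8 is bonded to C6 and bears the formal negative charge of the substrate. One ring neighbour of C6 carries an isopropyl group. C2 is the methylene carbon of the allyl bromide, bonded to Br5 and to the vinyl group. Two bonds are marked for change: O8-C2 forms and C2-Br5 breaks.

From the structures the forecaster reasoned that the oxygen anion would attack C2 from the back and expel bromide. The forecaster pictured the two partners held together by electrostatics. The forecaster expected the negative charge to spread from O8 through the ring system and onto the ring carbonyl oxygen. The forecaster concluded that O8 would be a weaker nucleophile than a simple alkoxide, and it reasoned that this would raise the barrier. The forecaster thought that the isopropyl group and a neighbouring hydrogen on the fused ring would hinder the approach to O8 somewhat. The forecaster argued that the vinyl group on C2 would lower the barrier because its pi system would overlap with the forming and breaking bonds. Bromide was expected to be a good leaving group. The forecaster reasoned that moving charge from a delocalised oxygen to a compact bromide would cost something. For the transition state, the forecaster expected a carbon-bromine bond stretched beyond its reactant length, and it expected a forming carbon-oxygen bond that would be long beside the ether bond of the product.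

The computed side of this case opens with the energy. Coordinates and energies come from OrbMol v2, a neural network potential. Barriers count from the complex of the two partners, as gas-phase electronic energy, except where stated. The calculation places the step at a 17.4 kcal/mol barrier. The blind guess of 14.0 kcal/mol for the barrier ended up 3.4 kcal/mol too low. The barrier comes from a single starting conformer.

The geometry comes next, and Wiberg bond orders and charges were computed with GFN2-xTB. The arrangement around C2 shows an angle O8-C2-Br5 of 163° at the saddle point. The same structure carries an O8-C2 bond order of 0.34 in the transition state, a C2-Br5 bond order of 0.40 and a C6-O8 bond order of 1.32.

Of the bond that forms, the calculation finds an O8-C2 length of 1.45 Å at the path's end and O8-C2 at 2.01 Å in the transition state. The guess of 2.05 Å for O8-C2 was 0.04 Å too long. For the bond that breaks, C2-Br5 at 1.97 Å at the reactant end stands beside C2-Br5 measuring 2.54 Å in the transition structure. The forecast of 2.33 Å for C2-Br5 was 0.21 Å too short. The potential approximates ωB97M-V/def2-TZVPD.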